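Which bonds have to be made and broken in `Fc1c(F)c(F)c([CH2:2][C:1][Cl:4])c(F)c1F>>Fc1c(F)c(F)c(/[CH:2]=[CH:1]\[Cl:4])c(F)c1F`, and how far is the barrier of this step corrected? As drawn, from left to right, this step is a 1,2-shift of hydrogen in a singlet carbene. The bond to be made is H2-C1, and the bond to be broken is H2-C2. Both bonds involve the same hydrogen, H2, which starts on C2 and ends on C1, the carbon next to it. The reactant `Fc1c(F)c(F)c([CH2:2][C:1][Cl:4])c(F)c1F` is one neutral molecule built from a benzene ring, a methylene carbon C2 and the carbene carbon C1. Of the six ring carbons, five bear fluorine and the sixth bears C2. C2 has four neighbours: that ring carbon, C1, H2 and a second hydrogen, which carries no label and stays on C2. C1 has two neighbours as drawn, C2 and Cl4, and it bears no hydrogen. H2 therefore leaves a carbon that bears the ring and arrives at a carbon that bears chlorine. Cl4 stays on C1, and C1-Cl4 is drawn as a single bond on both sides. The five fluorines stand on the ring on both sides, and none of the ring's bonds is among those that change. Both sides hold the same atoms in the same numbers. In the product `Fc1c(F)c(F)c(/[CH:2]=[CH:1]\[Cl:4])c(F)c1F`, C2-C1 rises to a double bond; C2 now bears the ring and one hydrogen, C1 now bears the former H2 and Cl4, and the ring and Cl4 are drawn cis across the new double bond. Both barriers count from the reactant at its lowest located minimum, at B3LYP-D3(BJ)/def2-SVP in the gas phase, with geometries and harmonic frequencies of that level; in this class one molecule passes through the saddle point. Added here is the change in zero-point energy, the energy that a molecule's vibrations keep even at absolute zero. A correction of -1.8 kcal/mol leads from 12.7 kcal/mol in electronic energy to 10.9 kcal/mol with zero-point energy. Four in five of 117 counted reactions of the class show a correction from -2.6 kcal/mol to -1.6 kcal/mol, median -2.0 kcal/mol. What to try on a further reaction of the class: take off 2.0 kcal/mol, allow a margin of 0.6 kcal/mol; at least four cases in five stayed inside that. Here: 10.7 kcal/mol with the median correction, 10.9 kcal/mol by the calculation: 0.2 kcal/mol apart, inside the margin.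

How often such an estimate holds was counted on some computed cases of the class; for further cases it may hold less often.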